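The bromo member: `CC(C)[C:5]#[N+:2][O-:4].C[C:8]#[C:9]Br>>CC(C)[c:5]1[n:2][o:4][c:9](Br)[c:8]1C`
The hydroxymethyl member: `CC(C)[C:5]#[N+:2][O-:4].C[C:8]#[C:9]CO>>CC(C)[c:5]1[n:2][o:4][c:9](CO)[c:8]1C`

Each of the two reactions drawn here, read from left to right, is a 1,3-dipolar cycloaddition of a nitrile oxide to an alkyne.

Same in both reactions: the nitrile oxide, with an isopropyl group on C5, the carbon of the C5-N2 triple bond, a formal positive charge on N2 and a formal negative charge on O4. Same too: the methyl group on C8 of the alkyne, whose other triple-bonded carbon is C9. In the bromo member C9 carries a bromine atom. In the hydroxymethyl member it carries a hydroxymethyl group, joined through its methylene carbon, with the hydroxyl oxygen on that carbon. That is the one change, and it sits directly on a reacting atom: C9 is one end of a new bond. Two bonds form in each reaction, C5-C8 and O4-C9, so C5, N2 and O4 of the nitrile oxide and the two alkyne carbons close a ring of five atoms. No bond breaks as drawn. C5-N2 and C8-C9, both triple on the left, stand as ring bonds on the right, and the formal charges are gone. Each product is an isoxazole, the ring running O4, N2, C5, C8, C9, and all three substituents stay on the atoms they started on.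

The zero of both barriers is the separated molecules; the level and the medium stay the same throughout: B3LYP-D3(BJ)/def2-SVP, in the gas phase; no structure is optimised anew for the other kind of energy: geometries and harmonic frequencies are those of B3LYP-D3(BJ)/def2-SVP; no lower barrier is named where the two lie within 1.0 kcal/mol; the free energies are for 298.15 K, each molecule taken as an ideal gas at 1 atm; two freely moving molecules have become one body at the saddle point, which trades translation and rotation for vibration, and the free energy counts this trade where the electronic energy does not. In electronic energy the barrier is 13.9 kcal/mol for the bromo member and 8.2 kcal/mol for the hydroxymethyl member; the hydroxymethyl member's is the lower by 5.7 kcal/mol. The bromo member comes to a barrier of 26.2 kcal/mol in free energy, the hydroxymethyl member to one of 23.8 kcal/mol; the gap is 2.4 kcal/mol, and the lower barrier is the hydroxymethyl member's. Between electronic energy and free energy the two barriers move by +12.3 kcal/mol (the bromo member) and +15.6 kcal/mol (the hydroxymethyl member); the hydroxymethyl member's barrier less the bromo member's makes a gap of -5.7 kcal/mol before the change and of -2.4 kcal/mol after, a move of 3.3 kcal/mol. Across 182 counted pairs of 139 reactions in this class, the sizes of the moves have these medians: 12.2 kcal/mol for a barrier, 0.6 kcal/mol for a gap; for eight of ten gaps the move is 1.2 kcal/mol or less; 99 of the pairs have a gap that is called in electronic energy: in free energy the order is kept in 81 of these, turned round in 1 and too close to call in 17; the count takes in this pair too. Should a further pair of this class come up, the gap in electronic energy carries over to free energy as it is, within 1.2 kcal/mol in eight cases of ten; a single barrier is another matter: its median move, 12.2 kcal/mol, is at least twice the gap's, 0.6 kcal/mol; these numbers are on the change of the kind of energy alone, not on how true the harmonic treatment is. For this pair the gap's move is 3.3 kcal/mol: beyond the 1.2 kcal/mol that covers eight cases of ten; and the order stands: the lower barrier is the hydroxymethyl member's in electronic energy and in free energy.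

How often such an estimate holds was counted on some computed cases of the class; for further cases it may hold less often.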